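Note to self, start with what sits at the reacting atoms in the drawing: `C[SiH:6](C)[CH2:9]/[CH:5]=[CH:3]/Oc1ccccc1>>C[SiH:6](C)[C@H:3](Oc1ccccc1)[CH:5]=[CH2:9]`. The step drawn here, read from left to right, is a 1,3-silyl shift of an allylsilane.

On the left, Si6 carries two methyl groups and one hydrogen, and its fourth bond goes to the methylene carbon C9. C9 is attached to C5, and C5 is double-bonded to C3. C5 carries one hydrogen. C3 carries one hydrogen and the phenoxy group, attached through its oxygen. The double bond is drawn trans, with C9 on one side and the phenoxy oxygen on the other. Read as a chain, the reactant runs Si6, C9, C5, C3, with the dimethylsilyl group at one end and the phenoxy group at the other. Two carbons, C9 and C5, separate Si6 from C3. The one ring in the molecule is the six-membered phenyl ring.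

Now the changes. Si6-C9 breaks. Si6-C3 forms as the new bond. C9-C5 rises to a double bond, and C5-C3 drops to a single bond. Si6 keeps both methyl groups and its hydrogen, and the phenoxy group stays on C3.

New in the product is a vinyl group made of C5 and C9, with C9 as its methylene end. C3 now bears silicon, the phenoxy oxygen, hydrogen and C5, four different groups, and it is drawn as a stereocentre of one defined configuration. Silicon and oxygen now share one carbon. Both sides hold the same atoms, and both are neutral.

On geometries from B3LYP-D3(BJ)/def2-SVP throughout: electronic energies in the gas phase, with barriers from the reactant at its lowest located minimum. Between B3LYP-D3(BJ)/def2-SVP and B3LYP-D3(BJ)/def2-TZVP this step's barrier moves by -1.1 kcal/mol: from 53.1 kcal/mol to 52.0 kcal/mol. Among the 138 steps of its class computed alike the median move is -1.3 kcal/mol; between -1.6 kcal/mol and -0.9 kcal/mol lie eight of ten: this step lies inside that span. In eight of ten or more of these steps the class's median, added to the barrier at B3LYP-D3(BJ)/def2-SVP, gave the barrier at B3LYP-D3(BJ)/def2-TZVP to within 0.4 kcal/mol: on a next step of the class computed alike allow for that much. For this step too the sum came within the allowance: 51.8 kcal/mol, 0.2 kcal/mol from its barrier at B3LYP-D3(BJ)/def2-TZVP; with nothing added the two barriers lie 1.1 kcal/mol apart; this step is one of the 138 steps counted.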